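The bonds to be made and changed can be read from `C[C:8]([CH:7]=[CH2:5])=[CH2:2].C[C:9](C)=[S:4]>>C[C:8]1=[CH:7][CH2:5][S:4][C:9](C)(C)[CH2:2]1`: C2-C9 and C5-S4 form, and C9-S4 drops to a single bond. The step drawn here, read from left to right, is a hetero-Diels-Alder reaction of a diene with a thiocarbonyl compound. The diene `[CH2:5]=[CH:7][C:8](=[CH2:2])C` has a chain of four carbon atoms, C2, C8, C7 and C5, with methylene ends at C2 and C5, a methyl group on C8 and one hydrogen on C7. In the thiocarbonyl partner `C[C:9](C)=[S:4]`, C9 carries two methyl groups and is double-bonded to S4. Within the diene chain, C2-C8 and C7-C5 drop to single bonds, and C8-C7 rises to a double bond. The product `C[C:8]1=[CH:7][CH2:5][S:4][C:9](C)(C)[CH2:2]1` contains a new six-membered ring of five carbon atoms and S4, in which C9 bears two methyl groups and S4 has C9 and C5 as its neighbours. Both barriers start from the separated molecules; B3LYP-D3(BJ)/def2-SVP, gas phase, is the level of geometries, harmonic frequencies and energies alike; in this class two molecules meet at the saddle point. The energy that vibrations keep at absolute zero, the zero-point energy, differs between starting point and saddle point: that difference is added to the electronic barrier. On this step a correction of +1.6 kcal/mol links the electronic barrier, 8.1 kcal/mol, to the barrier with zero-point energy, 9.7 kcal/mol. Over 148 counted steps of the class: a median correction of +1.4 kcal/mol, +0.9 kcal/mol to +1.8 kcal/mol for four in five; this step's correction lies inside that range. An estimate for a further step of the class: its electronic barrier and 1.4 kcal/mol on top, give or take 0.5 kcal/mol; at least four counted steps in five bear that out. Here: 9.5 kcal/mol by the sum, 9.7 kcal/mol by the calculation: 0.2 kcal/mol apart, inside the margin.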